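What the forecaster could see was the pair of reactants, `C[CH2:3]C` and `N[N:7](N)[CH:1]=O`, the pair of products, `C[CH:3](C)[CH:1]=O` and `N[NH:7]N`, and the list of bonds that change. What it could not see was any energy, length or bond order from the calculation. As drawn, C3 is the middle carbon of the alkane and carries H3. C1 is the formyl carbon, bonded to N7, and N7 bears two amino groups. Between the reactants and the products, C3-H3 breaks and N7-C1 breaks, while C3-C1 forms and H3-N7 forms. The four reacting atoms make a ring of four atoms at the transition state.

The forecaster reasoned that an exchange of this kind has nothing that would stabilise its transition state. It reasoned that the alkane hydrogen is unactivated and that this hydrogen would be carried between two atoms of very different character. The forecaster thought that the two amino groups make N7 a reasonable acceptor of the hydrogen and that they weaken its bond to the carbonyl carbon somewhat. It reasoned that the carbonyl oxygen polarises C1 enough to accept a partial bond from carbon, but it thought that these helps are small. A very high barrier was therefore expected. The forecaster judged that the bonds lost and the bonds made roughly cancel in strength. It concluded that the transition state should be central, and that the migrating hydrogen should sit roughly in the middle between its two partners, with both of its bonds stretched.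

The saddle point and the energies are the RGD1 data set's: electronic energies at B3LYP-D3/TZVP in the gas phase, each side as the set optimised it, each molecule on its own. The set assigned the saddle point to this reaction with a trained classifier and reports no path followed from it at a DFT level. Bond orders (Wiberg, IAO basis) and IAO charges are ours, at B3LYP-D3(BJ)/def2-SVP on the set's geometries.

The geometry of the hydrogen transfer comes first. The optimised saddle point has a C3-H3 distance of 1.51 Å at the transition state. The forecast of 1.38 Å for C3-H3 was 0.13 Å too short, which counts as a hit. On the nitrogen side of the same hydrogen, the structure shows an H3-N7 distance of 1.22 Å. For this second contact, the forecast of 1.30 Å for H3-N7 was 0.08 Å too long, which counts as a hit. The two bonds of the formyl carbon complete the ring, with a C3-C1 distance of 2.15 Å and an N7-C1 distance of 1.61 Å.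

The bond orders say how much of each change is in place in this one picture. For the two breaking bonds, C3-H3 has made 71% of its change in bond order, and N7-C1 has made 40% of its change in bond order. For the two forming bonds, C3-C1 has made 39% of its change in bond order, and H3-N7 has made 53% of its change in bond order. Over the whole ring, the four forming and breaking bonds have made 51% of their change in bond order on average. As to the position of the saddle point between the two sides: the blind forecast that the transition state would be central holds: the saddle point is central.

The energies remain. The step has an 11.0 kcal/mol reaction energy. At this level, that is further uphill than the forecaster's guess that the bonds lost and made would roughly cancel. The back reaction faces a 58.4 kcal/mol reverse barrier above the separate products. In the forward direction the calculation gives a barrier of 69.4 kcal/mol above the separate reactants. Set against that figure, the blind forecast of 60.0 kcal/mol for the barrier was 9.4 kcal/mol too low.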